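Of the two bonds that close this ring, which one changes first?

The step as drawn is `CCC[C:3]#[N+:5][N-:2]C.CN(C)[C:1]#[N:6]>>CCC[c:3]1[n:5][n:2](C)[c:1](N(C)C)[n:6]1`. As drawn, from left to right, this step is a 1,3-dipolar cycloaddition of a nitrile imine to a cyano group. Partner A is `CCC[C:3]#[N+:5][N-:2]C`, which bears N2, C3 and N5, and partner B is `CN(C)[C:1]#[N:6]`, which bears C1 and N6.

Start with what the drawing shows. In partner A, C3 carries a propyl chain and is triply bonded to N5, which bears a formal positive charge. N5 is joined to N2, which bears a formal negative charge and a methyl group. In partner B, C1 carries a dimethylamino group and is triply bonded to N6. On the right stands a five-membered ring, running C3, N5, N2, C1, N6. Two bonds form, C3-N6 and N2-C1, and the three substituents stay where they are. N6 alone among the four atoms that meet carries no substituent.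

The drawing fixes the pairing of the atoms and leaves the rest open. Is there an intermediate between the two ends, or do both bonds arise on one climb? How far has each bond come at the saddle point, and which partner gives electrons?

The path has a single stage. The saddle point, with a single imaginary frequency of 398i cm-1, has lengths of 1.97 Å for C3-N6 and 2.50 Å for N2-C1 at the transition state. In the ring of the product stand C3-N6 measuring 1.37 Å at the product end of the path and N2-C1 measuring 1.36 Å. The motion across the saddle point is shared out as well: C3-N6 makes up 82% of the stretching of the two forming bonds in the imaginary mode.

Bond orders and charges come next, and the charges are IAO charges and the bond orders are of Wiberg's kind, in the IAO basis, at B3LYP-D3(BJ)/def2-SVP. The bond order of C3-N6 at the transition state, 0.36, is larger than that of N2-C1, 0.14. The two bonds drawn as triple bonds stand there with a bond order of 1.97 for C3-N5 at the transition state and a bond order of 2.50 for N6-C1. In terms of progress, C3-N6 stands at 28% of its change in bond order, and N2-C1 stands at 11% of its change in bond order. The two forming bonds have made 20% of their change in bond order on average, and the saddle point is early. On the sequence of the two ring bonds, along the path C3-N6 changes before N2-C1, and the calculation assigns a synchronicity of 0.57 at the transition state.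

Which way does electron density travel on the way to this point? Partner B has given up 0.11 e of charge at the transition state, and partner A has taken up 0.11 e of charge at the transition state. And the frontier orbitals of the separate partners? The gap from the HOMO of partner A to the LUMO of partner B at B3LYP-D3(BJ)/def2-SVP, 6.7 eV, and the gap from the HOMO of partner B to the LUMO of partner A at B3LYP-D3(BJ)/def2-SVP, 6.5 eV, are about the same.

What remains is the energy of the step: how high is the climb, and where does it end? The setting, unless another is named: electronic energy, ωB97M-V/def2-TZVP//B3LYP-D3(BJ)/def2-SVP, the gas phase, with a barrier measured from the complex of the two partners. The calculation gives a barrier that comes to 14.7 kcal/mol in electronic energy above the complex of the two partners at ωB97M-V/def2-TZVP//B3LYP-D3(BJ)/def2-SVP in the gas phase. The five-membered ring then lies at the close of the path, with a reaction energy of -80.7 kcal/mol in electronic energy between the minima at the two ends of the path at ωB97M-V/def2-TZVP//B3LYP-D3(BJ)/def2-SVP in the gas phase.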